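Let us begin with what the forecaster has in front of it: the structures, the bonds that change, the level, the medium and the question. It has no number of the calculation, no energy, no distance and no bond order. We put the step on the board as drawn: `CS[C:9](=[S:3])[O:7][C@@H:1](CCc1ccco1)[CH3:5]>>CS[C:9]([SH:3])=[O:7].c1coc(CC[CH:1]=[CH2:5])c1`.

The step drawn here, read from left to right, is a Chugaev elimination.

Reading the left side, C1 carries O7, the methyl carbon C5, a hydrogen and a two-carbon chain that ends in a furan ring. C9 carries O7, S3 and the methylthio group. H5 sits on C5 in the reactant, and S3 is the atom that takes it. On the right side H5-S3 has formed, while H5-C5 and C1-O7 are broken. C5-C1 rises to a double bond, O7-C9 rises to a double bond, and C9-S3 drops to a single bond. H5, S3, C9, O7, C1 and C5 form a ring of six atoms at the transition state.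

Now we stay with the drawing alone, in the forecaster's place. The forecaster reasoned that the secondary carbon C1 would help weaken C1-O7. It reasoned that a hydrogen taken from a methyl group would be the least activated kind. It concluded with one figure for the barrier. The forecaster pictured C1-O7 as appreciably stretched at the transition state. It pictured H5 roughly midway between C5 and S3. The forecaster reasoned that H5 need not travel far because the forming bond to S3 would be long. It concluded that the transition state would sit near the middle of the path. It guessed one length for H5-C5 and one for C1-O7.

We want an energy next. Here the level is ωB97M-V/def2-TZVP//B3LYP-D3(BJ)/def2-SVP in the gas phase, energies are told in electronic energy and a barrier is measured from the minimum at the reactant end of the path, save where something else is named. For the balance between the two ends of the step, the calculation arrives at a 10.4 kcal/mol reaction energy at ωB97M-V/def2-TZVP//B3LYP-D3(BJ)/def2-SVP in the gas phase, in electronic energy, between the minima at the two ends of the path.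

How high is the climb? We write down a 41.5 kcal/mol barrier at ωB97M-V/def2-TZVP//B3LYP-D3(BJ)/def2-SVP in the gas phase, in electronic energy, above the minimum at the reactant end of the path. The blind forecast of 33.0 kcal/mol for the barrier in electronic energy above the minimum at the reactant end of the path at ωB97M-V/def2-TZVP//B3LYP-D3(BJ)/def2-SVP in the gas phase came out 8.5 kcal/mol too low.

What does the saddle point look like? It is a true one, with a single imaginary frequency of 427i cm-1. We start with the carbon-hydrogen bond under attack, where the optimised structures show an H5-C5 distance of 1.10 Å at the reactant end of the path and an H5-C5 distance of 1.23 Å at the transition state. The forecast of 1.36 Å for H5-C5 came out 0.13 Å too long.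

Then we move across the ring to the carbon-oxygen bond, which stands at a C1-O7 distance of 1.45 Å at the reactant end of the path and a C1-O7 distance of 2.15 Å at the transition state. The forecast of 2.02 Å for C1-O7 came out 0.13 Å too short, which counts as a hit.

On the sulfur side of the ring we find an H5-S3 distance of 1.86 Å and an H5-S3 distance of 1.36 Å at the product end of the path.

Charges are IAO charges and bond orders are Wiberg bond orders in the IAO basis, at B3LYP-D3(BJ)/def2-SVP. As for the course of the step, along the path the bonds change in one stage. Along the path H5-C5 and H5-S3 change together, and along the path H5-C5 lags behind C1-O7.

How far has each bond come? At the saddle point we read an H5-S3 bond order of 0.30 at the transition state, an H5-C5 bond order of 0.61 and a C1-O7 bond order of 0.25. H5-S3 has made 32% of its change in bond order, and H5-C5 has made 37% of its change in bond order. H5 thus sits nearer to C5 than in the forecaster's picture, which had it roughly midway between C5 and S3. C1-O7 has made 71% of its change in bond order. On average the three forming and breaking bonds stand at 47% of their change in bond order. The blind forecast that the transition state would be central holds: the transition state is central.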